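The step as drawn is `C1CCC(C2([S@@H+:6][SiH2-:4])CC2)C1>>C1CCC(C2([S:6][SiH3:4])CC2)C1`. On the left, S6 carries a positive formal charge and is bonded to H6, to Si4 and to a ring carbon. Si4 carries a negative formal charge and two further hydrogens. That ring carbon belongs to a three-membered ring and also bears a five-membered ring. On the right, neither S6 nor Si4 bears a formal charge: the Si4-H6 bond forms and the S6-H6 bond breaks. As drawn, from left to right, this step is a shift of a hydrogen from sulfur to silicon in the Lewis adduct of a silylene with a single thiol molecule, the second half of the insertion into the S-H bond, computed in the gas phase.

How high is the saddle point between these two ends? How much does that number depend on the kind of energy quoted? And what becomes of it at another level of theory, or in a continuum medium?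

For all that follows, energies are given in electronic energy at ωB97M-V/def2-TZVP//B3LYP-D3(BJ)/def2-SVP in the gas phase and a barrier is counted from the reactant at its lowest located minimum, unless something else is named. For this step, the calculation arrives at a barrier of 21.2 kcal/mol at ωB97M-V/def2-TZVP//B3LYP-D3(BJ)/def2-SVP in the gas phase, in electronic energy, above the reactant at its lowest located minimum.

Vibrational terms enter next, starting with zero-point energy: the same saddle point has a barrier of 18.8 kcal/mol at ωB97M-V/def2-TZVP//B3LYP-D3(BJ)/def2-SVP in the gas phase, in electronic energy with zero-point energy, above the reactant at its lowest located minimum. Next comes a barrier of 18.7 kcal/mol at ωB97M-V/def2-TZVP//B3LYP-D3(BJ)/def2-SVP in the gas phase, in enthalpy, above the reactant at its lowest located minimum. The step then has a barrier of 18.9 kcal/mol at ωB97M-V/def2-TZVP//B3LYP-D3(BJ)/def2-SVP in the gas phase, in free energy (harmonic, 1 atm), above the reactant at its lowest located minimum.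

The treatment of low modes after Grimme places the entropy of each vibration between that of a harmonic oscillator and that of a free rotor, closer to the rotor the softer the vibration, and keeps zero-point energy and enthalpy harmonic. That treatment yields a barrier of 18.8 kcal/mol at ωB97M-V/def2-TZVP//B3LYP-D3(BJ)/def2-SVP in the gas phase, in free energy (low modes after Grimme, 1 atm), above the reactant at its lowest located minimum. With the other standard state, the harmonic treatment yields a barrier of 18.9 kcal/mol at ωB97M-V/def2-TZVP//B3LYP-D3(BJ)/def2-SVP in the gas phase, in free energy (harmonic, 1 M), above the reactant at its lowest located minimum. The treatment of low modes then yields a barrier of 18.8 kcal/mol at ωB97M-V/def2-TZVP//B3LYP-D3(BJ)/def2-SVP in the gas phase, in free energy (low modes after Grimme, 1 M), above the reactant at its lowest located minimum.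

The geometries can also stay as they are while the level of theory changes. Level after level on the same structures (the saddle point and the minima on both sides, from B3LYP-D3(BJ)/def2-SVP), the barrier in electronic energy above the reactant at its lowest located minimum in the gas phase reads 16.9 kcal/mol at B3LYP-D3(BJ)/def2-SVP, 19.0 kcal/mol at B3LYP/6-31G(d), 18.6 kcal/mol at ωB97X-D/def2-SVP, 20.0 kcal/mol at ωB97X-D/def2-TZVP and 21.2 kcal/mol at ωB97M-V/def2-TZVP. Each of these can be set beside the level of the geometries themselves. Taken one at a time, in electronic energy in the gas phase, the change from B3LYP-D3(BJ)/def2-SVP to B3LYP/6-31G(d)//B3LYP-D3(BJ)/def2-SVP raises the barrier, counted from the reactant at its lowest located minimum, by 2.1 kcal/mol. Likewise, in electronic energy in the gas phase, the change from B3LYP-D3(BJ)/def2-SVP to ωB97X-D/def2-SVP//B3LYP-D3(BJ)/def2-SVP raises the barrier, counted from the reactant at its lowest located minimum, by 1.7 kcal/mol. In the same way, in electronic energy in the gas phase, the change from B3LYP-D3(BJ)/def2-SVP to ωB97X-D/def2-TZVP//B3LYP-D3(BJ)/def2-SVP raises the barrier, counted from the reactant at its lowest located minimum, by 3.1 kcal/mol.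

A continuum medium is the last variation. For toluene, at B3LYP-D3(BJ)/def2-SVP, in electronic energy, a conductor-like polarizable continuum model of toluene in place of the gas phase raises the barrier, counted from the reactant at its lowest located minimum, by 1.9 kcal/mol. Likewise, at B3LYP-D3(BJ)/def2-SVP, in electronic energy, the SMD (solvation model based on density) continuum model of toluene in place of the gas phase raises the barrier, counted from the reactant at its lowest located minimum, by 1.3 kcal/mol. For acetonitrile, at B3LYP-D3(BJ)/def2-SVP, in electronic energy, a conductor-like polarizable continuum model of acetonitrile in place of the gas phase raises the barrier, counted from the reactant at its lowest located minimum, by 3.5 kcal/mol. Likewise, at B3LYP-D3(BJ)/def2-SVP, in electronic energy, the SMD (solvation model based on density) continuum model of acetonitrile in place of the gas phase raises the barrier, counted from the reactant at its lowest located minimum, by 3.1 kcal/mol.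

Where does the step lead? In the product `[SiH3:4][S:6]C1(C2CCCC2)CC1`, S6 links the ring carbon to Si4, which carries three hydrogens. The step shows a -43.5 kcal/mol reaction energy at B3LYP-D3(BJ)/def2-SVP in the gas phase, in electronic energy, between the minima at the two ends of the path. It ends on a -44.9 kcal/mol reaction energy at ωB97M-V/def2-TZVP//B3LYP-D3(BJ)/def2-SVP in the gas phase, in electronic energy, between the minima at the two ends of the path.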